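I take the step as drawn: `[CH:4]#[N+:1][S-:9].C/[N:3]=[CH:6]/CCC#N>>C[N:3]1[CH:4]=[N:1][S:9][C@@H:6]1CCC#N`. Partner A is `[CH:4]#[N+:1][S-:9]`, which bears N1, C4 and S9, and partner B is `C/[N:3]=[CH:6]/CCC#N`, which bears N3 and C6. I begin with the frontier orbitals. Partner A has the HOMO of partner A at -6.3 eV at B3LYP-D3(BJ)/def2-SVP and the LUMO of partner A at -0.7 eV at B3LYP-D3(BJ)/def2-SVP. Partner B has the HOMO of partner B at -7.2 eV at B3LYP-D3(BJ)/def2-SVP and the LUMO of partner B at -0.3 eV at B3LYP-D3(BJ)/def2-SVP. Which pairing of a filled with an empty orbital lies closer? The gap from the HOMO of partner B to the LUMO of partner A at B3LYP-D3(BJ)/def2-SVP, 6.5 eV, is larger than the gap from the HOMO of partner A to the LUMO of partner B at B3LYP-D3(BJ)/def2-SVP, 5.9 eV.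

Now the structures. The step drawn here, read from left to right, is a 1,3-dipolar cycloaddition of a nitrile sulfide to an imine. Two bonds form: C4-N3 and S9-C6. N3-C6 drops to a single bond. C4-N1 is drawn triple on the left and double on the right. N3 carries a methyl group. C6 carries a hydrogen and a chain of two methylene units ending in a cyano group. The product holds a five-membered ring.

I need a ruler for the bonds. By bond order is meant the Wiberg bond order in the IAO basis, by charge the IAO charge, at B3LYP-D3(BJ)/def2-SVP. I ask three things. How close are the reacting atoms at the saddle point? How far has the bonding come there? Is there an intermediate on the way?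

The optimised saddle point has lengths of 2.11 Å for C4-N3 and 2.91 Å for S9-C6 at the transition state. The closed ring has C4-N3 measuring 1.39 Å at the product end of the path and S9-C6 measuring 1.87 Å. Now the bonding at the saddle point. The new contacts are C4-N3 with a bond order of 0.28 at the transition state and S9-C6 with a bond order of 0.17. The two old bonds are C4-N1 with a bond order of 2.27 and N3-C6 with a bond order of 1.75. On average the two forming bonds stand at 21% of their change in bond order. I can place it now: the saddle point is early. And the intermediate? Along the path the bonds change in one stage.

Energies come next. Unless something else is named, barriers are counted from the complex of the two partners and given in electronic energy, in the gas phase, at ωB97M-V/def2-TZVP//B3LYP-D3(BJ)/def2-SVP. What does it cost to bend each partner into shape? The electronic distortion energy of partner A at B3LYP-D3(BJ)/def2-SVP in the gas phase, 11.2 kcal/mol, is larger than that of partner B, 4.3 kcal/mol. What do the bent partners feel from each other? The calculation finds an electronic interaction energy of -14.6 kcal/mol between the two distorted partners at the transition state at B3LYP-D3(BJ)/def2-SVP in the gas phase.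

How high is the climb? The calculation gives a barrier of 13.8 kcal/mol at ωB97M-V/def2-TZVP//B3LYP-D3(BJ)/def2-SVP in the gas phase, in electronic energy, above the complex of the two partners. Where does the step end? The path closes with a -39.5 kcal/mol reaction energy at ωB97M-V/def2-TZVP//B3LYP-D3(BJ)/def2-SVP in the gas phase, in electronic energy, between the minima at the two ends of the path.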